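`[CH:9]#[N+:6][O-:2].CC/[CH:5]=[CH:8]/C=O`

Two bonds have to be made, C9-C8 and O2-C5, and nothing has to be broken outright: in the same step, the triple bond C9-N6 becomes a double bond and C8-C5 drops to a single bond.

The three-atom partner is formonitrile oxide, `[CH:9]#[N+:6][O-:2]`. It is an open chain of three heavy atoms. C9 stands at one end and carries one hydrogen and no other group. N6 stands in the middle and bears a formal positive charge. O2 stands at the other end and bears a formal negative charge.

The other partner is a five-carbon unsaturated aldehyde, `CC/[CH:5]=[CH:8]/C=O`. Its alkene carbons are C5 and C8, and each of them carries one hydrogen and one group. C8 is the alpha carbon and holds the formyl group. C5 is the beta carbon and holds the ethyl group. These two groups are drawn trans across the double bond.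

The product is `CC[C@H:5]1[O:2][N:6]=[CH:9][C@@H:8]1C=O`, an isoxazoline. Its five-membered ring runs from C5 to O2, on to N6, on to C9, on to C8 and back to C5. The ethyl group stays on C5, which is now the ring carbon bonded to oxygen. The formyl group stays on C8, which is now the ring carbon bonded to C9. C9 keeps its hydrogen, and C5 and C8 keep theirs. Both C5 and C8 are drawn as stereocentres. The aldehyde remains an aldehyde, the ethyl group remains an ethyl group, and the ring as drawn has no formal charges.

As drawn, this reaction is a 1,3-dipolar cycloaddition of a nitrile oxide to an alkene; a card of that class is counted over 40 such reactions that we have computed ourselves, each with a path that joins its two ends; all of them pair a nitrile oxide with an (E)-1,2-disubstituted alkene, come from parent structures in which the group on the nitrile oxide's carbon and the (E) group on the beta carbon of the enal are varied, and have 9 to 11 non-hydrogen atoms in all. Energies are electronic energies at ωB97M-V/def2-TZVP//B3LYP-D3(BJ)/def2-SVP in the gas phase; a barrier counts from the separated molecules. From 8.7 kcal/mol to 16.8 kcal/mol run the middle eight tenths of the card's barriers; the median of all is 11.9 kcal/mol. Tried on its own members, each left out in turn, the median of the others misses the calculated barrier by 2.6 kcal/mol on the mean; 45% of these estimates lie within two kcal/mol. The card's estimate for this reaction, made without it, comes to 11.8 kcal/mol. Calculated, the barrier is 13.0 kcal/mol. Against the card's middle eight tenths this barrier lies inside the span. The estimate is 1.2 kcal/mol too low; this miss is smaller than the card's mean error, 2.6 kcal/mol. At the saddle point, for C9-C8 eight of ten of the card's reactions have 2.07 Å to 2.26 Å, the card estimates 2.17 Å, and the calculation gives 2.20 Å; for O2-C5 eight of ten of the card's reactions have 2.21 Å to 2.47 Å, the card estimates 2.35 Å, and the calculation gives 2.27 Å. The saddle point is early, judged by how far the bond changes have come.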